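Groups on the reacting atoms first, read straight off the drawing: `CC(=O)[N-:1]/[N+:6](C)=[N:2]/C.C/[CH:7]=[CH:4]/CC#N>>CC(=O)[N:1]1[N:6](C)[N:2](C)[C@H:7](C)[C@H:4]1CC#N`.

As drawn, from left to right, this step is a 1,3-dipolar cycloaddition of an azimine to an alkene.

The azimine is a chain of three nitrogens, N1, N6 and N2. N1, at one end, carries an acetyl group, with the carbonyl carbon directly attached, and it bears the formal minus charge. N6, in the middle, carries a methyl group and the formal plus charge. N2, at the other end, carries a methyl group and no formal charge, and it is tied to N6 by a double bond. None of the three nitrogens has a hydrogen on it.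

The alkene has its double bond between C7 and C4, and each of these carbons has one hydrogen. C7 carries a methyl group. C4 carries a cyanomethyl group: a methylene attached directly to C4, with the cyano group one carbon away from the reacting atom. The methyl and cyanomethyl groups are drawn trans across that double bond.

Two bonds form, both between the two molecules. N2-C7 joins the methyl-bearing end of the nitrogen chain to the methyl-bearing alkene carbon. N1-C4 joins the acetyl-bearing nitrogen to the carbon with the cyanomethyl group. N2-N6 drops to a single bond, and C7-C4 drops to a single bond. N6-N1 is drawn single on both sides of the arrow.

New in the product is a five-membered ring of three nitrogens in a row and two neighbouring carbons, drawn neutral, with C7 and C4 now stereocentres.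

Electronic energies in the gas phase, barriers from the separated molecules; both levels on geometries from B3LYP-D3(BJ)/def2-SVP. The path computed for this step runs through the endo saddle point.

At B3LYP/def2-SVP this step's barrier is 17.5 kcal/mol, at B3LYP-D3(BJ)/def2-SVP 6.7 kcal/mol: a move by -10.8 kcal/mol.

Eight of ten of the 154 steps of its class computed alike show a move between -11.6 kcal/mol and -8.5 kcal/mol, with a median of -10.3 kcal/mol: this step lies inside that span.

Add the class's median to a barrier at B3LYP/def2-SVP: in eight of ten or more of these steps the sum lay within 1.8 kcal/mol of the barrier at B3LYP-D3(BJ)/def2-SVP; on a next step of the class allow for as much.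

Held against this step: the sum, 7.2 kcal/mol, lies 0.5 kcal/mol from the barrier at B3LYP-D3(BJ)/def2-SVP, 6.7 kcal/mol: inside the allowance. With the geometries unchanged, a better level, ωB97M-V/def2-TZVP, gives this step a barrier of 14.4 kcal/mol.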